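Two groups stand out in `C[Si](C)(C)/[CH:3]=[CH:1]/[CH:8]=[CH:10]\[CH:5]=[C:2](\Cl)[CH3:6]>>C[Si](C)(C)[CH2:3]/[CH:1]=[CH:8]\[CH:10]=[CH:5]/[C:2](Cl)=[CH2:6]`: a trimethylsilyl group on C3 at one end of the carbon chain, and a chlorine on C2, which is joined to the methyl carbon C6 at the other end. The step drawn here, read from left to right, is a [1,7]-sigmatropic hydrogen shift. The reactant has seven carbons in an unbranched chain, running C3, C1, C8, C10, C5, C2, C6. Its three double bonds lie between C3 and C1, between C8 and C10, and between C5 and C2, with single bonds between them. C3 carries one hydrogen beside the silyl group; C1, C8, C10 and C5 carry one hydrogen each; C2 carries no hydrogen, only the chlorine; and C6 carries three hydrogens, one of them H6. As drawn, the double bond between C8 and C10 is cis, and C6 stands cis to C10 across the double bond between C5 and C2.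

The H6-C6 bond breaks and the H6-C3 bond forms. Between those two ends, C6-C2 rises to a double bond, C2-C5 drops to a single bond, C5-C10 rises to a double bond, C10-C8 drops to a single bond, C8-C1 rises to a double bond and C1-C3 drops to a single bond. No carbon-carbon bond forms or breaks, and the chain stays unbranched. In the product C6 is a methylene end on C2, which keeps its chlorine, C3 bears two hydrogens, the former H6 among them, and the silyl group, and the two inner double bonds are drawn cis.

Electronic energies in the gas phase, barriers from the reactant at its lowest located minimum; both levels on geometries from B3LYP-D3(BJ)/def2-SVP. At M06-2X/def2-TZVP this step's barrier is 28.3 kcal/mol, at ωB97M-V/def2-TZVP 29.1 kcal/mol: a move by +0.8 kcal/mol. The 151 steps of its class computed alike show +1.4 kcal/mol in the median for that change, eight of ten between +1.0 kcal/mol and +1.9 kcal/mol: this step lies under the lower end of that span. A next step of this class computed alike: its barrier at M06-2X/def2-TZVP plus the class's median, give or take 0.5 kcal/mol, is what to expect at ωB97M-V/def2-TZVP: it held in eight of ten or more of these steps. On this step itself 28.3 kcal/mol with the median added gives 29.7 kcal/mol, 0.6 kcal/mol from the 29.1 kcal/mol at ωB97M-V/def2-TZVP: outside that allowance.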